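Which groups sit on the reacting atoms of `N#C[C:2]#[N+:5][O-:8].O=C/[CH:4]=[CH:6]/C(F)(F)F>>N#C[C:2]1=[N:5][O:8][C@H:6](C(F)(F)F)[C@H:4]1C=O`? A cyano group sits on C2, the carbon of the triple bond to N5. N5 carries the formal plus charge, and O8, bonded to N5, carries the formal minus charge. In the other molecule, C4 and C6 are the two carbons of the double bond: C4 bears an aldehyde group and a hydrogen, and C6 bears a trifluoromethyl group and a hydrogen.

Which atoms of the two molecules meet? The product as drawn has C2 bonded to C4 and O8 bonded to C6. The carbon end of the chain of C2, N5 and O8 meets the carbon with the aldehyde group, and the oxygen end meets the carbon with the trifluoromethyl group. Two bonds form, C2-C4 and O8-C6.

What becomes of the bonds already there? C2-N5 is triple in the reactant and double in the product. C4-C6 drops to a single bond. The formal charges on N5 and O8 are gone from the drawn product, and these two atoms stay bonded to each other. No atom leaves, and the cyano and aldehyde groups stand in the product as they stood in the reactants.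

What ring results? The product holds a ring of five atoms: C2, N5, O8, C6 and C4. Three of them come from the molecule with the cyano group, and two come from the molecule with the aldehyde group. The cyano group stays on C2, the aldehyde group on C4 and the trifluoromethyl group on C6, all outside the ring.

What does the path look like? The calculation treats the change as one step, and at its transition state the reacting atoms form a ring of five atoms, with the aldehyde's carbonyl group s-cis to the reacting C4-C6 double bond.

How high is the barrier to this step? Energies are electronic, at B3LYP-D3(BJ)/def2-SVP; the barrier is counted from the complex of the two partners; each number in a solvent rests on single points at the gas-phase geometries and is set against the gas phase; 0.5 kcal/mol or less counts as about the same. For this step the calculation arrives at a barrier of 15.4 kcal/mol in the gas phase. In acetonitrile the conductor-like model lowers the barrier by 1.2 kcal/mol and SMD lowers it by 1.6 kcal/mol. In toluene the conductor-like model lowers the barrier by 0.7 kcal/mol and SMD lowers it by 0.2 kcal/mol: the second counts as about the same as in the gas phase. Acetonitrile and toluene leave the barrier about where the other does, 0.5 kcal/mol apart, both in the conductor-like model.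

Which atoms does the step touch? By charge is meant the IAO charge. The labelled atoms are C2, N5 and O8 of the molecule with the cyano group and C4 and C6 of the molecule with the aldehyde group: C2-C4 and O8-C6 form between them, C2-N5 is triple in the reactant and double in the product, C4-C6 drops to a single bond, and N5-O8 is a single line on both sides of the drawing. The labelled atoms bear 0.14 e less charge, whatever its sign, at the transition state than at the reactant end of the path. Of every 100 steps computed alike whose labelled atoms bear over 0.10 e less charge, signs aside, at the transition state, acetonitrile in the conductor-like model lowers the barrier in 31, leaves it about the same in 36 and raises it in 33: this step is one of the 31 with the lower barrier; in SMD acetonitrile lowers this step's barrier.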